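Student: In `C[C:1]1(C)C[CH:9]1[CH:8](N)[OH:3]>>C[C:1](C)(C/[CH:9]=[CH:8]/N)[OH:3]`, which bonds change, how does the saddle point look, and how high is the barrier?

Tutor: Read the drawing of the reactant, `C[C:1]1(C)C[CH:9]1[CH:8](N)[OH:3]`, before anything else. C1 is a ring carbon of a three-membered ring and bears two methyl groups. Its ring neighbours are a methylene carbon and C9. C9 carries, outside the ring, the carbon C8, and C8 holds both an amino group and the hydroxyl oxygen O3. In the product, `C[C:1](C)(C/[CH:9]=[CH:8]/N)[OH:3]`, the ring is gone, the hydroxyl group sits on C1 beside the two methyl groups, and the amino group sits on a double bond.

Setting the two drawings side by side gives the list of changes. The ring bond C1-C9 breaks. The bond C8-O3 breaks. The bond C1-O3 forms. The bond C8-C9 rises to a double bond. The four reacting atoms C1, C9, C8 and O3 make a ring of four at the transition state, with the oxygen standing between the carbon it is bonded to in the reactant and the carbon it is bonded to in the product.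

What would one expect from the structures alone? A forecaster who saw no number reasoned that the amino group pushes electron density into C8. It reasoned that C8 would therefore be stabilised as the oxygen departs, so that loss of the hydroxyl group should be the driving event. The forecaster argued that the two methyl groups would support positive character at C1, and that the ring bond would loosen only once that character builds. It therefore expected C8-O3 to be further along than C1-C9, and it guessed a stretched length for each of the two breaking bonds. The forecaster judged that stretching two bonds at once without outside help should cost energy, and it expected the cost to stay below that of a purely homolytic cleavage.

Now the saddle point itself. The calculation gives lengths of 2.17 Å for C1-C9 and 2.21 Å for C8-O3 and 2.50 Å for C1-O3 at the transition state. On the ring bond: the forecast of 2.00 Å for C1-C9 is 0.17 Å shorter than the calculated value. On the bond from C8 to oxygen: the forecast of 2.08 Å for C8-O3 is 0.13 Å shorter than the calculated value and counts as a hit.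

Lengths of different kinds of bond are awkward to set against each other, and bond orders help here: by bond order is meant the Wiberg bond order in the IAO basis, by charge the IAO charge, at B3LYP-D3(BJ)/def2-SVP on the data set's geometries. On how far each breaking bond has come: C1-C9 stands at 65% of its change in bond order at the transition state, and C8-O3 stands at 73% of its change in bond order. On these two bonds: the blind forecast that C8-O3 would be further along than C1-C9 at the transition state has the numbers leaning in its favour: they put C8-O3 ahead, though not by enough on every measure for a firm call. On the new bond to oxygen: C1-O3 stands at 24% of its change in bond order at the transition state, and at the transition state, C8-O3 is further along than C1-O3. Likewise, at the transition state, C1-O3 is less advanced than C1-C9. The calculation also gives a bond order of 1.43 for C8-C9 at the transition state.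

Where does the charge sit in this picture? The calculation gives O3 with a charge of -0.86 e and C1 with a charge of 0.25 e. On the other two ring atoms it finds C8 with a charge of 0.11 e and C9 with a charge of -0.26 e. As to the position of the saddle point between the two sides, on average the three forming and breaking bonds stand at 54% of their change in bond order, and the transition state is central.

Only now the energies, with one convention: what follows is electronic energy at B3LYP-D3/TZVP in the gas phase wherever nothing else is named, with each barrier counted from the reactant as the data set optimised it on its own. The saddle point and the energies, at B3LYP-D3/TZVP, come from the RGD1 data set, which assigned the saddle point to this reaction with a trained classifier and reports no path followed from it at a DFT level; ours, on the data set's geometries, are the bond orders and charges, at B3LYP-D3(BJ)/def2-SVP. The data set lists this step in the opposite direction: the side told here as the reactant is the one that it lists as the product, and the barrier told here is counted from the data set's own energies of the saddle point and of that side. For the climb the calculation gives a barrier of 70.4 kcal/mol in electronic energy at B3LYP-D3/TZVP in the gas phase (above the reactant as the data set optimised it on its own). On that number: the blind forecast of 33.0 kcal/mol for the barrier in electronic energy at B3LYP-D3/TZVP in the gas phase (above the reactant as the data set optimised it on its own) lies 37.4 kcal/mol under the calculated value. Comparing the two sides, the calculation finds a -9.5 kcal/mol reaction energy in electronic energy at B3LYP-D3/TZVP in the gas phase (between the molecules of the two sides, each as the data set optimised it on its own). For the way back it gives a 79.9 kcal/mol reverse barrier in electronic energy at B3LYP-D3/TZVP in the gas phase (above the product as the data set optimised it on its own).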